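For the step `O=C(Nc1cc2ccccc2[n:9]c1)c1cccc(Cl)c1O.C[CH2:4][Br:5]>>C[CH2:4][n+:9]1cc(NC(=O)c2cccc(Cl)c2O)cc2ccccc21.[Br-:5]`, what does the transition state look like, and how high is its barrier? N9 is a ring atom with no hydrogen, bonded to a ring-fusion carbon and to a ring carbon that bears hydrogen. The next ring carbon carries the amide nitrogen, and the amide leads on to a benzene ring with a hydroxyl group and a chlorine. C4 is a methylene carbon bearing a methyl group and Br5. In kind, the step is an SN2 attack on an alkyl halide by the ring nitrogen of a pyridine-type heteroarene. The N9-C4 bond forms and the C4-Br5 bond breaks. The reactants carry no formal charge, and the products are a ring cation and bromide.

The forecaster reasoned that separating charge between two neutral molecules would be costly. It expected the amide to weaken N9 slightly as a nucleophile. It expected the methyl group on C4 to raise the barrier by hindering attack from the side opposite Br5. The forecaster thought attraction between the partners would work against these costs. It judged bromine a good leaving group but expected the charge separation to remain costly. The forecaster pictured a transition state with C4-Br5 much stretched and N9-C4 well developed but short of its final length.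

The drawn structures supply two reference lengths, a C4-Br5 distance of 1.96 Å at the reactant end of the path and an N9-C4 distance of 1.48 Å at the product end of the path. The saddle point has lengths of 1.94 Å for N9-C4 and 2.54 Å for C4-Br5 at the transition state, with an angle N9-C4-Br5 of 164° at the transition state. The blind forecast of 2.02 Å for N9-C4 at the transition state proved 0.08 Å too long. The forecast of 2.52 Å for C4-Br5 proved 0.02 Å too short.

How strong are the two bonds there? For this question, GFN2-xTB supplied the Wiberg bond orders and the charges. The transition state shows an N9-C4 bond order of 0.39 at the transition state and a C4-Br5 bond order of 0.48. Which partner supplies electrons? The substrate has given up charge at the transition state, and the bromoethane has taken up charge at the transition state.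

Now the height of the step. Read electronic energy, gas phase, counted from the separated molecules, unless said otherwise. OrbMol v2, a neural network potential, gave the geometries and energies. The climb comes out as a 28.4 kcal/mol barrier. The blind forecast of 25.0 kcal/mol for the barrier proved 3.4 kcal/mol too low. Only one starting conformer was followed. The potential's training target was ωB97M-V/def2-TZVPD, which it reproduces approximately.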